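In `C[C@@:7]1(C=O)[CH2:5][C:8](=O)[O:9]1`, C7 bears a methyl group and a formyl group, and its other two bonds run to C5 and O9. C5 is a methylene carbon: it carries two hydrogens and links C7 to C8. C8 is a carbonyl carbon, with a doubly bonded oxygen outside the ring, a single bond to C5 and a single bond to O9. O9 is the ring oxygen and joins C8 back to C7. The labelled atoms C5, C7, C8 and O9 make up the ring.

The molecule is a cyclic ester with a four-membered ring, and the methyl and formyl groups both stand outside that ring. With four different neighbours, C7 is a stereocentre as drawn. The methyl carbon and the formyl carbon carry no labels, and their bonds to C7 stay as they are.

The reaction as drawn is `C[C@@:7]1(C=O)[CH2:5][C:8](=O)[O:9]1>>C[C:7](C=O)=[CH2:5].O=[C:8]=[O:9]`. In this step C5-C8 breaks and C7-O9 breaks, so the ring comes apart into two fragments, each holding two of its atoms. In the same step C5-C7 rises to a double bond and O9-C8 rises to a double bond.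

One fragment is `[CH2:5]=[C:7](C)C=O`, the unsaturated aldehyde methacrolein. Here C7 is an alkene carbon that still holds the methyl group and the formyl group, and C5 is the methylene end of the alkene. The formyl group therefore stands directly on the alkene carbon C7. The other fragment is `O=[C:8]=[O:9]`, with C8 at its centre, O9 on one side and the former carbonyl oxygen on the other. Every atom of the reactant is found in one of these two products. In `[CH2:5]=[C:7](C)C=O`, C7 has three neighbours, and this product has no stereocentre.

This reaction's class has a card, which rests on 30 reactions of our own computing; each is, as drawn, a loss of carbon dioxide from a beta-lactone ([2+2] cycloreversion to an alkene), and has a path that joins its two ends; all of them start from a 4,4-disubstituted beta-lactone, and vary in the group on the ring carbon of the beta-lactone that bears the ring oxygen and a methyl group. A barrier counts from the minimum at the reactant end of the path; all energies are electronic, at ωB97M-V/def2-TZVP//B3LYP-D3(BJ)/def2-SVP in the gas phase. On the card the middle eight tenths of the barriers run from 36.6 kcal/mol to 41.0 kcal/mol, around a median of 38.9 kcal/mol. With each member left out in turn, the median of the others misses its barrier by 1.5 kcal/mol on the mean and comes within two kcal/mol for 70% of them. This reaction's own estimate, made without it, is 38.9 kcal/mol. Its calculated barrier is 41.3 kcal/mol. Against the card's middle eight tenths this barrier lies over the span's upper end. The estimate missed by 2.4 kcal/mol, too low; that is larger than the card's mean error of 1.5 kcal/mol. At the saddle point, for C5-C8 the card's middle eight tenths run from 1.69 Å to 1.76 Å, the card's estimate is 1.73 Å, the calculated length 1.77 Å; for C7-O9 the card's middle eight tenths run from 2.18 Å to 2.29 Å, the card's estimate is 2.23 Å, the calculated length 2.18 Å. The saddle point is late, judged by how far the bond changes have come.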